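`O=[C:1]1[CH2:8][C@:6](c2ccccc2)(c2ccccc2Cl)[O:4]1`

The bonds to look for in this drawing are C8-C1 and C6-O4: `O=[C:1]1[CH2:8][C@:6](c2ccccc2)(c2ccccc2Cl)[O:4]1>>O=[C:1]=[O:4].Clc1ccccc1[C:6](c1ccccc1)=[CH2:8]`.

The step drawn here, read from left to right, is a loss of carbon dioxide from a beta-lactone ([2+2] cycloreversion to an alkene).

The left side is a single molecule built on a four-membered ring of three carbons and one oxygen. C1 is the carbonyl carbon of that ring, and it bears the carbonyl oxygen outside the ring. C8 is a methylene carbon with two hydrogens. C6 has no hydrogen: it bears a phenyl ring and a second benzene ring with a chlorine on the position next to the point of attachment. C6 is also a stereocentre, drawn with one definite configuration.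

The right side holds two molecules. One is carbon dioxide, made up of C1, O4 and the carbonyl oxygen. The other is an alkene with C6 and C8 as its two carbons, and both aryl rings stand on C6. C8-C1 breaks, which parts the methylene carbon from the carbonyl carbon. C6-O4 breaks, which parts the ring oxygen from the carbon with the two aryl rings. No pair of atoms is newly joined, as the two new double bonds lie between atoms that are neighbours in the ring. O4-C1 rises to a double bond, and C1 then has a double bond to each oxygen. C8-C6 rises to a double bond, with C8 as a methylene end. On the right side, C6 is no stereocentre.

Everything here is at B3LYP-D3(BJ)/def2-SVP in the gas phase, the geometries and harmonic frequencies too; for both reaction energies the reactant side's energy is taken off the product side's: a difference between the separate, relaxed molecules of the two sides; throughout this class one molecule becomes two. For this step the calculation gives a reaction energy of -10.7 kcal/mol in electronic energy and of -13.2 kcal/mol with zero-point energy: its correction is -2.5 kcal/mol. Zero-point energy is what vibrations hold even at absolute zero; where one molecule splits, some of its vibrations turn into translation and rotation of the two parts, which takes from the product side's zero-point energy. For the 8,144 computed steps of whatever class in which one molecule becomes two, the largest with 24 non-hydrogen atoms, the corrections centre on a median of -3.8 kcal/mol, with four in five between -5.0 kcal/mol and -2.4 kcal/mol; for a step whose class is not counted, that gives: electronic reaction energy less 3.8 kcal/mol, margin 1.4 kcal/mol. Narrowed to this class (172 counted steps) the median correction is -2.6 kcal/mol and four in five fall between -3.2 kcal/mol and -2.3 kcal/mol; this step lies inside that range. With the class known, take 2.6 kcal/mol off a further step's electronic reaction energy to get the one with zero-point energy, with a margin of 0.6 kcal/mol (how far that range reaches from its median); the two margins come from how far the corrections scatter; the error of the level itself is in neither. The coarser rule, worked on this step, gives -14.5 kcal/mol where the calculation has -13.2 kcal/mol: 1.3 kcal/mol apart, inside the coarser rule's margin of 1.4 kcal/mol. Worked with the class's median, -10.7 kcal/mol less 2.6 kcal/mol comes to -13.3 kcal/mol, 0.1 kcal/mol from the computed -13.2 kcal/mol, inside the class's margin of 0.6 kcal/mol; on this step the class's rule is the closer of the two.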